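`FC(F)c1cc[c:4]([O:2]/[CH:5]=[N:8]/c2ccccc2)cc1`

Two bonds concern you here, C4-N8 and C4-O2, in `FC(F)c1cc[c:4]([O:2]/[CH:5]=[N:8]/c2ccccc2)cc1>>FC(F)c1cc[c:4]([N:8](c2ccccc2)[CH:5]=[O:2])cc1`. As drawn, from left to right, this step is a Chapman rearrangement.

What stands on the left? An aryl formimidate. Its benzene ring is tied through C4 to O2, and O2 is tied to C5, a carbon that bears one hydrogen and is drawn with a double bond to N8. The phenyl ring on N8 is the second ring of the molecule. What stands on the right? A tertiary formamide: N8 carries both rings, and C5 is the carbonyl carbon of a formyl group. Count the atoms on each side and you find the same set, which makes the two sides isomers of one another.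

Now the bonds by name. C4-N8 forms: this is the new bond, between a ring carbon and the nitrogen. C4-O2 breaks: the ring carbon gives up the oxygen it held on the left. Then look at the unit between those two atoms. O2-C5 rises to a double bond, and C5-N8 drops to a single bond. Which atom holds O2 on the right? C5 alone. What sits at the reacting ring carbon? C4 bears no hydrogen, and the ring position across from it bears a difluoromethyl group. Does any atom carry a formal charge? None does, on either side of the drawing.

For both reaction energies the reactant side's energy is taken off the product side's: a difference between the reactant and the product, each at its lowest located minimum; a single level serves throughout, B3LYP-D3(BJ)/def2-SVP in the gas phase, for geometries and harmonic frequencies too; the class is one in which one molecule becomes another; free energies are for ideal gases at 298.15 K, each species at 1 atm. This step's reaction energy: -17.9 kcal/mol in electronic energy, -17.2 kcal/mol in free energy; the correction is +0.7 kcal/mol. +0.4 kcal/mol is the entropy term by itself: with the count of molecules unchanged, translation carries over and rotation nearly so; the rest of the correction, +0.3 kcal/mol, is zero-point energy and thermal enthalpy. Taking every class together, over 14,077 computed steps in which one molecule becomes another, none larger than 26 non-hydrogen atoms, the corrections have their median at 0.0 kcal/mol; -1.7 kcal/mol to +2.8 kcal/mol holds four in five; for a step whose class is not counted, that gives: the electronic reaction energy as it stands, margin 2.8 kcal/mol. In this class by itself 151 steps are counted: a median correction of +1.0 kcal/mol, with four in five from +0.4 kcal/mol to +1.9 kcal/mol; this step's own correction lies inside that range. The class's rule gives a further step's reaction energy in free energy as its electronic reaction energy plus 1.0 kcal/mol, give or take 0.9 kcal/mol, as far as that range reaches from the median; the two margins come from how far the corrections scatter; the error of the level itself is in neither. Worked on this step, the rule by the count of molecules keeps -17.9 kcal/mol; computed: -17.2 kcal/mol; 0.7 kcal/mol apart, inside the count's margin of 2.8 kcal/mol. The class's rule on this step: -17.9 kcal/mol plus 1.0 kcal/mol gives -16.9 kcal/mol, 0.3 kcal/mol from the computed -17.2 kcal/mol, inside the class's margin of 0.9 kcal/mol; of the two the class's rule lands nearer.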